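The question: what does the step `O=[C:4]=[CH:9]Br.C1C[CH:2]=[CH:7]O1>>O=[C:4]1[C@H:9](Br)[C@H:2]2CCO[C@@H:7]12` do to its two molecules, bond by bond? On the left, `O=[C:4]=[CH:9]Br` has a bromine on C9, and C9 is doubly bonded to C4, the carbon that carries the ketene's oxygen. The other molecule, `[CH:2]1=[CH:7]OCC1`, is a dihydrofuran, a five-membered ring with one oxygen. The ring oxygen sits on C7 and a methylene group on C2, and C7 and C2 are the two ends of the double bond. The step drawn here, read from left to right, is a [2+2] cycloaddition of a ketene with an alkene to a cyclobutanone. On the right stands `O=[C:4]1[C@H:9](Br)[C@H:2]2CCO[C@@H:7]12`, one molecule with a four-membered ring fused to a five-membered ring that holds the ether oxygen. Two bonds form: C9-C2 joins the bromine-bearing carbon to the methylene side of the alkene, and C4-C7 joins the carbonyl carbon to the oxygen-bearing carbon. C9-C4 drops to a single bond, and C7-C2 drops to a single bond. C2 and C7 are the atoms shared by the two rings, and C9, C2 and C7 are drawn with a defined configuration. A reaction energy here is the product side's energy less the reactant side's, taken between the separate, relaxed molecules of the two sides; a single level serves throughout, B3LYP-D3(BJ)/def2-SVP in the gas phase, for geometries and harmonic frequencies too; in this class two molecules become one. A correction of +3.9 kcal/mol leads from this step's reaction energy of -29.5 kcal/mol in electronic energy to -25.6 kcal/mol with zero-point energy. Zero-point energy is what vibrations hold even at absolute zero; two molecules end as one, so free motion has turned into further vibrations, and the product side holds more zero-point energy. Over 22,029 computed steps of every class in which two molecules become one (up to 28 non-hydrogen atoms), +4.5 kcal/mol is the median correction, and from +3.4 kcal/mol to +5.6 kcal/mol lie four in five; for a step whose class is not counted, that gives: electronic reaction energy plus 4.5 kcal/mol, margin 1.1 kcal/mol. That margin comes from the classes counted, most of them cycloadditions, and holds less often outside them. Counting this class alone, 85 steps give a median correction of +4.1 kcal/mol, four in five between +3.5 kcal/mol and +5.0 kcal/mol; this step's own correction lies inside that range. For a further step of the class: add 4.1 kcal/mol to its electronic reaction energy to obtain the one with zero-point energy; margin 0.9 kcal/mol, that range's farthest reach from its median; both margins are on the correction between the two kinds of energy, neither on the level's own error. For this step the coarser estimate is -25.0 kcal/mol, the computed value -25.6 kcal/mol: 0.6 kcal/mol away, inside the coarser rule's margin of 1.1 kcal/mol. The class's rule on this step: -29.5 kcal/mol plus 4.1 kcal/mol gives -25.4 kcal/mol, 0.2 kcal/mol from the computed -25.6 kcal/mol, inside the class's margin of 0.9 kcal/mol; here the class's rule comes nearer.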